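`C/[N:2]=[N+:9](\C)[N-:3]C1CC1.CC(=O)[C:6]#[CH:5]`

Five atoms form the ring in which the bonds change: N2, N9, N3, C6 and C5. The step as drawn is `C/[N:2]=[N+:9](\C)[N-:3]C1CC1.CC(=O)[C:6]#[CH:5]>>CC(=O)[C:6]1=[CH:5][N:2](C)[N:9](C)[N:3]1C1CC1`.

The step drawn here, read from left to right, is a 1,3-dipolar cycloaddition of an azimine to an alkyne.

What can be read off the two sides? The three nitrogen atoms stand in a row, with a methyl group on N2, a methyl group on N9 and a cyclopropyl group on N3. The alkyne carries an acetyl group on C6 and a hydrogen on C5. N2-C5 forms, N3-C6 forms, and a five-membered ring closes. N2-N9 drops to a single bond. C5-C6 is drawn as a triple bond on the left and as a double bond on the right.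

How high is the saddle point between these two sides? One saddle point can carry several numbers, all correct, so what does each kind of energy say? The bare electronic energy comes first, and energies are given in electronic energy at ωB97M-V/def2-TZVP//B3LYP-D3(BJ)/def2-SVP in the gas phase, unless something else is named, and a barrier is counted from the separated molecules. For this step the calculation finds a barrier in electronic energy above the separated molecules at ωB97M-V/def2-TZVP//B3LYP-D3(BJ)/def2-SVP in the gas phase that comes to 9.9 kcal/mol.

What happens once the vibrations enter with their zero-point energy? The same saddle point then has a barrier in electronic energy with zero-point energy above the separated molecules at ωB97M-V/def2-TZVP//B3LYP-D3(BJ)/def2-SVP in the gas phase that comes to 11.4 kcal/mol.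

And in enthalpy? Here the step shows a barrier in enthalpy above the separated molecules at ωB97M-V/def2-TZVP//B3LYP-D3(BJ)/def2-SVP in the gas phase that comes to 10.9 kcal/mol. Going from electronic energy to enthalpy at B3LYP-D3(BJ)/def2-SVP in the gas phase moves the barrier, counted from the separated molecules, by 1.0 kcal/mol, which counts as about the same.

Where does the saddle point stand in free energy? The harmonic treatment yields a barrier in free energy (harmonic, 1 atm) above the separated molecules at ωB97M-V/def2-TZVP//B3LYP-D3(BJ)/def2-SVP in the gas phase that comes to 24.4 kcal/mol. Going from electronic energy to free energy (harmonic, 1 atm) at B3LYP-D3(BJ)/def2-SVP in the gas phase raises the barrier, counted from the separated molecules, by 14.5 kcal/mol.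

What becomes of that number when the soft vibrations are handled differently? The treatment of low modes after Grimme places the entropy of each vibration between that of a harmonic oscillator and that of a free rotor, the nearer to the rotor the softer the vibration, while zero-point energy and enthalpy stay harmonic. With this treatment the step has a barrier in free energy (low modes after Grimme, 1 atm) above the separated molecules at ωB97M-V/def2-TZVP//B3LYP-D3(BJ)/def2-SVP in the gas phase that comes to 25.0 kcal/mol.

What remains is the standard state. In the harmonic treatment, the change of standard state gives a barrier in free energy (harmonic, 1 M) above the separated molecules at ωB97M-V/def2-TZVP//B3LYP-D3(BJ)/def2-SVP in the gas phase that comes to 22.5 kcal/mol. With the low modes after Grimme, the same change gives a barrier in free energy (low modes after Grimme, 1 M) above the separated molecules at ωB97M-V/def2-TZVP//B3LYP-D3(BJ)/def2-SVP in the gas phase that comes to 23.1 kcal/mol.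

Where does the step lead, once the ring is closed?

The step has a -51.2 kcal/mol reaction energy in electronic energy between the minima at the two ends of the path at ωB97M-V/def2-TZVP//B3LYP-D3(BJ)/def2-SVP in the gas phase.

The same step shows a -50.6 kcal/mol reaction energy in electronic energy between the minima at the two ends of the path at B3LYP-D3(BJ)/def2-SVP in the gas phase.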